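Acetyl and acetamido groups stand at the reacting atoms of this pair, as the drawing makes plain: `CC(=O)[N-:9][N+:1](C)=[CH2:7].CC(=O)N[CH:2]=[CH2:5]>>CC(=O)N[C@H:2]1[CH2:7][N:1](C)[N:9](C(C)=O)[CH2:5]1`. In the azomethine imine `CC(=O)[N-:9][N+:1](C)=[CH2:7]`, the acetyl group sits on N9, which carries the formal negative charge; its neighbour N1 carries the formal positive charge and a methyl group, and is double-bonded to C7, an unsubstituted methylene end. In the alkene `CC(=O)N[CH:2]=[CH2:5]`, C2 bears one hydrogen and the acetamido group, attached through its nitrogen, while C5 is the methylene end of the double bond. The step drawn here, read from left to right, is a 1,3-dipolar cycloaddition of an azomethine imine to an alkene. Two bonds form: C7-C2 joins the methylene end of the azomethine imine to the carbon bearing the acetamido group, and N9-C5 joins the acetylated nitrogen to the methylene end of the alkene. C7-N1 drops to a single bond, and C2-C5 drops to a single bond. The product `CC(=O)N[C@H:2]1[CH2:7][N:1](C)[N:9](C(C)=O)[CH2:5]1` is a five-membered ring of C2, C7, N1, N9 and C5, with no formal charge on N1 or N9, and with C2 drawn as a stereocentre. As its zero a barrier has the separated molecules; every barrier here is an electronic energy at B3LYP-D3(BJ)/def2-SVP; the structures are the gas-phase ones throughout, and a solvent model is laid on them in single-point calculations. The barrier of this step is 8.6 kcal/mol in the gas phase, 10.2 kcal/mol in a conductor-like polarizable continuum model of toluene; that makes a shift of +1.6 kcal/mol. With 222 steps of this class counted, the median shift of the barrier is +1.6 kcal/mol; eight of ten lie between +0.8 kcal/mol and +2.6 kcal/mol; this step is one of the counted; it lies within that span. For a further step that belongs to this class, the class's rule gives that step's barrier in the conductor-like model of toluene as the one in the gas phase plus 1.6 kcal/mol, the margin being 1.0 kcal/mol (so far does the span reach from its median); the margin tells how well the one medium's barrier can stand in for the other's, nothing on the continuum model's accuracy; with 1.0 kcal/mol of margin on 1.6 kcal/mol, eight cases of ten share the sign of the shift, while its size runs from +0.8 kcal/mol to +2.6 kcal/mol. Put to this step, the rule gives 8.6 kcal/mol plus 1.6 kcal/mol, or 10.2 kcal/mol: to the tenth the barrier computed in the conductor-like model of toluene; without the 1.6 kcal/mol of the rule the gap is 1.6 kcal/mol.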